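Which bonds change in the step `O=c1o[cH:9][cH:7][cH:1][c:4]1C(F)(F)F.COB(OC)[C:6]#[CH:8]>>COB(OC)[C:6]1=[CH:8][C@:4]2(C(F)(F)F)C(=O)O[C@H:9]1[CH:7]=[CH:1]2`, and what margin belongs on a further step of its class? On the left, the trifluoromethyl group sits on C4 of the pyrone, and C4 is bonded to C1 and to the ring carbonyl carbon. C9 carries a hydrogen and is bonded to C7 and to the ring oxygen. C1 and C7 each carry one hydrogen. In the alkyne, C6 bears a boron atom with two methoxy groups, and C8 bears a hydrogen. The step drawn here, read from left to right, is a Diels-Alder reaction of a 2-pyrone with an alkyne. The pyrone is a six-membered ring with one oxygen atom in it. The product side holds one molecule, built from both reactants. Two bonds form: C4-C8 joins the carbon bearing the trifluoromethyl group to the hydrogen-bearing end of the alkyne, and C9-C6 joins the ring carbon bearing oxygen to the boron-bearing end. The drawing has no bond that breaks. C8-C6, a triple bond in the alkyne, is a double bond in the product. Written with localised bonds, the pyrone has double bonds at C4-C1 and C7-C9; each drops to a single bond, and C1-C7 rises to a double bond. In the product, C4 and C9 are joined by three bridges of two atoms each: C8 and C6, C1 and C7, and the carbonyl carbon with the ring oxygen. Both C4 and C9 are drawn with a defined configuration. Each reaction energy is taken between the separate, relaxed molecules of the two sides; all energies are electronic energies in the gas phase; one set of geometries, optimised at B3LYP-D3(BJ)/def2-SVP, serves both levels. This step's reaction energy reads -32.4 kcal/mol at M06-2X/def2-TZVP and -36.5 kcal/mol at ωB97M-V/def2-TZVP: a shift of -4.1 kcal/mol. For this class (389 counted steps), the same change of level shifts the reaction energy by -4.9 kcal/mol in the median, by -5.9 kcal/mol to -4.3 kcal/mol in eight of ten; this step is among those counted and lies over that span. For a further step of this class, its reaction energy at M06-2X/def2-TZVP less 4.9 kcal/mol stands for the one at ωB97M-V/def2-TZVP, usually to within 1.0 kcal/mol, that span's farthest reach from its median; the margin tells how well the one level can stand in for the other in this class, not how accurate either is. For this step the rule yields -32.4 kcal/mol less 4.9 kcal/mol, that is -37.3 kcal/mol; at ωB97M-V/def2-TZVP the calculation gives -36.5 kcal/mol; the difference, 0.8 kcal/mol, is inside the margin; a step beyond the span's end nearer the median can still lie inside the margin, which is the span's longer side.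

How often such an estimate holds was counted on some computed cases of the class; for further cases it may hold less often.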